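`[CH2:9]=[S+:2][O-:3].C[C:1](C)=[CH:8]C(F)(F)F>>C[C:1]1(C)[CH2:9][S:2][O:3][C@@H:8]1C(F)(F)F`

`[CH2:9]=[S+:2][O-:3].C[C:1](C)=[CH:8]C=O>>C[C:1]1(C)[CH2:9][S:2][O:3][C@@H:8]1C=O`

The two reactions drawn here belong to one class: read from left to right, each is a 1,3-dipolar cycloaddition of a sulfine (a thiocarbonyl oxide) to an alkene.

One group is swapped between these two drawings: C8 of the alkene carries a trifluoromethyl group in the trifluoromethyl member and a formyl group in the formyl member. Everything else in the drawings is the same in both. The sulfine is a chain of three atoms: methylene carbon C9 is double-bonded to sulfur S2, which has the formal plus charge, and S2 is bonded to oxygen O3, which has the formal minus charge. The alkene has its double bond between C1 and C8. C1 bears two methyl groups, and C8 bears one hydrogen beside the swapped group. In both members two bonds form, C9-C1 and O3-C8, one at each end of the sulfine chain. C9-S2 drops to a single bond, and C1-C8 drops to a single bond. The swapped group therefore sits directly on an atom that gains a bond. Each product is a five-membered ring of C1, C9, S2, O3 and C8, with no formal charges left, and the swapped group stays on C8 as a ring substituent.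

No structure is optimised anew for either level: the geometries are those of B3LYP-D3(BJ)/def2-SVP; electronic energy and the gas phase apply to every barrier here; the zero of both barriers is the separated molecules; a gap is called only where it is larger than 1.0 kcal/mol.

The trifluoromethyl member comes to a barrier of 11.5 kcal/mol at B3LYP-D3(BJ)/def2-SVP, the formyl member to one of 9.6 kcal/mol; between the two lies a gap of 1.9 kcal/mol, the formyl member being the lower.

The barriers at B3LYP-D3(BJ)/def2-TZVP are 21.4 kcal/mol for the trifluoromethyl member and 17.7 kcal/mol for the formyl member; between the two lies a gap of 3.7 kcal/mol, the formyl member being the lower.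

Going from B3LYP-D3(BJ)/def2-SVP to B3LYP-D3(BJ)/def2-TZVP, the barrier of the trifluoromethyl member moves by +9.9 kcal/mol, that of the formyl member by +8.1 kcal/mol: the gap (the formyl member's barrier less the trifluoromethyl member's) goes from -1.9 kcal/mol to -3.7 kcal/mol and so moves by 1.8 kcal/mol.

With 436 pairs of 356 reactions of this class counted, the sizes of the moves have these medians: 9.1 kcal/mol for a barrier, 0.9 kcal/mol for a gap; for eight of ten gaps the move is 1.5 kcal/mol or less; of the 297 pairs whose gap is called at B3LYP-D3(BJ)/def2-SVP, the order at B3LYP-D3(BJ)/def2-TZVP is the same in 243, the reverse in none and too close to call in 54; this pair is one of those counted.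

With a further pair of the class in view, carry the gap over from B3LYP-D3(BJ)/def2-SVP to B3LYP-D3(BJ)/def2-TZVP unchanged and allow 1.5 kcal/mol, which covers eight cases of ten; a single barrier is another matter: its median move, 9.1 kcal/mol, is at least twice the gap's, 0.9 kcal/mol; the 1.5 kcal/mol comes from the spread of the gaps' moves and says nothing of the error of either level.

This pair's gap moves by 1.8 kcal/mol, beyond the allowance of 1.5 kcal/mol; the order of the two holds, with the formyl member the lower at B3LYP-D3(BJ)/def2-SVP as at B3LYP-D3(BJ)/def2-TZVP.

How often such an estimate holds was counted on some computed cases of the class; for further cases it may hold less often.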